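A: Start at the reactant end, with every bond still as drawn. The molecule is `[H]/N=C\[C:8]1=[CH:2][C:7](=O)[O:9]C1`, a five-membered ring that holds the ring oxygen O9, the carbonyl carbon C7, then C2 and C8, and one methylene carbon that links C8 back to O9. C8 also carries the imine side chain.

B: And the product?

A: `[H]/N=C\[C:8]1([CH:2]=[C:7]=O)C[O:9]1`. O9 has left C7 and sits on C8. The methylene carbon, O9 and C8 now make a three-membered ring, and C2 and C7 hang off C8 as a chain that ends in the old carbonyl oxygen.

B: Then name the changes bond by bond.

A: C8-O9 forms. C7-O9 breaks. In the drawing C8-C2 drops to a single bond, and C7-C2 rises to a double bond. The whole event is `[H]/N=C\[C:8]1=[CH:2][C:7](=O)[O:9]C1>>[H]/N=C\[C:8]1([CH:2]=[C:7]=O)C[O:9]1`.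

B: So O9 moves from one end of the three-carbon unit to the other. Which atoms take part at the saddle point?

A: O9, C7, C2 and C8; the reacting atoms form a ring of four atoms there.

B: My questions, then. Where on the path does the transition state lie? How high is it? Does the path have a single stage or several? And where does each of the two bonds to O9 stand along the way?

A: Two conventions before any number. On energies, barriers are counted from the minimum at the reactant end of the path; unless something else is named they are given in electronic energy, in the gas phase, at B3LYP-D3(BJ)/def2-SVP. On bonding, bond orders are Wiberg bond orders in the IAO basis and charges are IAO charges.

B: Agreed. Go to the start of the stretch and look at O9 and its two carbon partners.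

A: There the oxygen is still held by the carbonyl carbon: 2% into the stretch of the path in which the bonds change, the electronic energy at B3LYP-D3(BJ)/def2-SVP in the gas phase stands at 32.1 kcal/mol above the minimum at the reactant end of the path; C8-O9 is 2.22 Å long (bond order 0.02), C7-O9 is 1.53 Å long (0.88).

B: Next I want the top. Where is it?

A: In the calculation, the transition state lies at 54% of the stretch of the path in which the bonds change. As for its character, judged by how far the bond changes have come, the transition state is central.

B: And the two distances from O9 at that place?

A: Look at both of them side by side: 54% into the stretch of the path in which the bonds change, the electronic energy at B3LYP-D3(BJ)/def2-SVP in the gas phase stands at 74.1 kcal/mol above the minimum at the reactant end of the path; C8-O9 is 1.92 Å long (bond order 0.44), C7-O9 is 2.05 Å long (0.32).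

B: That is the path's own top. Put the barrier beside a second level.

A: The optimised saddle point corresponds to a barrier in electronic energy above the minimum at the reactant end of the path at B3LYP-D3(BJ)/def2-SVP in the gas phase that comes to 74.1 kcal/mol. Single-point energies on the same geometries yield a barrier in electronic energy above the minimum at the reactant end of the path at ωB97M-V/def2-TZVP//B3LYP-D3(BJ)/def2-SVP in the gas phase that comes to 76.3 kcal/mol.

B: Now my question on the two bonds to O9. Where does each one pass its midpoint?

A: For the bond that is given up, C7-O9 reaches half of its change at 38% of the stretch of the path in which the bonds change. For the new one, C8-O9 reaches half of its change at 57% of that stretch.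

B: Does anything interrupt the path between those marks, an intermediate or a second hump?

A: On that, the path has a single stage.

B: Then finish at the product end. What is there to look at?

A: The three-membered ring at C8, and the gap between O9 and the carbon it used to hold: 97% into the stretch of the path in which the bonds change, the electronic energy at B3LYP-D3(BJ)/def2-SVP in the gas phase stands at 55.2 kcal/mol above the minimum at the reactant end of the path; C8-O9 is 1.51 Å long (bond order 0.85), C7-O9 is 2.33 Å long (0.06).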